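`[H]/N=[C:6](/CO)[CH2:2]/[C-:5]=[O+:8]\[H]`

Make C5-C6 and break C6-C2: can you find both in `[H]/N=[C:6](/CO)[CH2:2]/[C-:5]=[O+:8]\[H]>>[H]/N=[C:6](/CO)[C:5]([OH:8])=[CH2:2]`? This step is classed by the bonds that change in it: a carbon-carbon bond forms, a carbon-carbon bond breaks, a carbon-carbon single bond becomes a double bond and a carbon-oxygen double bond becomes a single bond; the other members are steps that start from one molecule, taken from a public data set and computed anew, that share this pattern. Membership goes by the changing bonds and by which of them share an atom, not by what else the molecule bears; the largest member has 10 non-hydrogen atoms. Now read the reactant with me. What is C6? It is an imine carbon, double-bonded to a nitrogen that carries a hydrogen, and it also bears a hydroxymethyl group and C2. C2 is a methylene carbon that links C6 to C5. What does C5 carry? It has C2, O8 and a formal negative charge, and no hydrogen. O8 is double-bonded to C5 and bears a hydrogen and a formal positive charge. Where does the imine carbon end up? You can see that it shifts from C2 to the neighbouring C5: C6-C2 breaks and C5-C6 forms. At the saddle point C2, C5 and C6 make a ring of three, and O8 lies outside it. C5-C2 rises to a double bond and C5-O8 drops to a single bond. What is new in the product? C2 is now a terminal methylene, C5 bears a hydroxyl group and the imine carbon, and the formal charges are gone. Electronic energies in the gas phase, barriers from the minimum at the reactant end of the path; both levels on geometries from B3LYP-D3(BJ)/def2-SVP. Between B3LYP/def2-SVP and B3LYP-D3(BJ)/def2-SVP this step's barrier moves by -0.1 kcal/mol: from 17.1 kcal/mol to 17.0 kcal/mol. For that change the class's median is +0.1 kcal/mol over 62 steps computed alike; eight of ten lie between -0.1 kcal/mol and +0.5 kcal/mol; this step lies at the lower edge of that span. A small median move, +0.1 kcal/mol: the allowance is what to mind; the barrier at B3LYP-D3(BJ)/def2-SVP of a next step computed alike is estimated by its barrier at B3LYP/def2-SVP with the class's median added, give or take 0.4 kcal/mol: of the steps counted, eight of ten or more bear that out. Taken as it is, this step's barrier at B3LYP/def2-SVP misses the one at B3LYP-D3(BJ)/def2-SVP by 0.1 kcal/mol; the sum with the median, 17.2 kcal/mol, is 0.2 kcal/mol off, within the allowance; for this one step adding the median widens the miss. This step is itself among the 62 steps counted.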